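`Cl[c:2]1o[cH:7][cH:6][cH:1]1.C/[CH:9]=[CH:5]/C#N`

How much does the barrier for adding a furan across this nitrile alkene change when the group on C2 is swapped, and what else changes along with it?

Let us take it slowly and start with what sits on the reacting atoms. In every furan the changing group stands directly on C2, a carbon that also carries the ring oxygen. At the other end of the same diene, C7 holds a hydrogen and that same oxygen, and C1 and C6 between them hold a hydrogen each. The four furans are the chloro member `Cl[c:2]1[cH:1][cH:6][cH:7]o1`, the bromo member `Brc1ccco1`, the methylthio member `CSc1ccco1` and the methoxy member `COc1ccco1`. Each meets the same alkene, `C/[CH:9]=[CH:5]/C#N`, in which C9 carries the methyl group and C5 carries the cyano group.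

Here is the chloro reaction with its labels, and the other three differ from it in the group on C2 alone: `Cl[c:2]1o[cH:7][cH:6][cH:1]1.C/[CH:9]=[CH:5]/C#N>>C[C@@H:9]1[C@:2]2(Cl)O[C@@H:7]([CH:6]=[CH:1]2)[C@H:5]1C#N`. Two new bonds appear: C2-C9 forms and C7-C5 forms. The reacting atoms C2, C1, C6, C7, C5 and C9 form a ring of six atoms at the transition state. As drawn, C1-C6 rises to a double bond, C2-C1 drops to a single bond, C6-C7 drops to a single bond and C9-C5 drops to a single bond. The ring oxygen stays bonded to both C2 and C7, and the varied group stays on C2.

As drawn, the four fall into two pairs. In the chloro and bromo members a single halogen atom is attached to C2. In the methylthio and methoxy members C2 bears a sulfur or an oxygen that carries a methyl group. The alkene is the same throughout, and every difference sits on C2, one end of the new bond to C9.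

Where would one place the four before calculating anything? The forecaster reasoned that the cyano group made this a reaction where an electron-rich diene should react fastest. The forecaster expected that the oxygen lone pair of the small methoxy group would feed the diene best and give the lowest barrier. The forecaster thought that the methylthio group would come next, since its sulfur should overlap less well but its polarizability should help at C2. The forecaster judged that both halogens should be slower than those two, because they would withdraw by induction and give back only weakly through their lone pairs. The forecaster argued that bromine should withdraw less strongly than chlorine and should let the bond at C2 form a little more easily. The chloro member was expected to have the highest barrier of the four.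

Now to the calculation. Keep one convention in mind: energies are given in electronic energy at ωB97M-V/def2-TZVP//B3LYP-D3(BJ)/def2-SVP in the gas phase, unless something else is named, and a barrier is counted from the separated molecules. Each member's transition state is the endo one; the exo paths are not compared here. For the barriers themselves, the blind forecast that the barriers would rise in the order the methoxy member, the methylthio member, the bromo member and the chloro member stays open: the calculation does not settle it: in rising order of the barrier in electronic energy above the separated molecules at ωB97M-V/def2-TZVP//B3LYP-D3(BJ)/def2-SVP in the gas phase: the chloro member, 21.4 kcal/mol, and the methylthio member, 21.4 kcal/mol, and the bromo member, 21.5 kcal/mol, and the methoxy member, 22.3 kcal/mol, about the same. Across the four, the calculation spans a range of 0.9 kcal/mol between the lowest and the highest value of the barrier in electronic energy above the separated molecules at ωB97M-V/def2-TZVP//B3LYP-D3(BJ)/def2-SVP in the gas phase in the series. A second set of barriers comes with a range of 1.1 kcal/mol between the lowest and the highest value of the barrier in electronic energy above the separated molecules at B3LYP-D3(BJ)/def2-SVP in the gas phase in the series.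

Let us look beyond the barrier now, one quantity at a time. What does each reaction yield in energy? The chloro furan comes out at a reaction energy of -15.7 kcal/mol in electronic energy between the separate, relaxed molecules of the two sides at ωB97M-V/def2-TZVP//B3LYP-D3(BJ)/def2-SVP in the gas phase for the chloro member. The bromo furan gives a reaction energy of -15.5 kcal/mol in electronic energy between the separate, relaxed molecules of the two sides at ωB97M-V/def2-TZVP//B3LYP-D3(BJ)/def2-SVP in the gas phase for the bromo member. With the methylthio group the calculation has a reaction energy of -13.6 kcal/mol in electronic energy between the separate, relaxed molecules of the two sides at ωB97M-V/def2-TZVP//B3LYP-D3(BJ)/def2-SVP in the gas phase for the methylthio member. The methoxy furan, in turn, arrives at a reaction energy of -16.7 kcal/mol in electronic energy between the separate, relaxed molecules of the two sides at ωB97M-V/def2-TZVP//B3LYP-D3(BJ)/def2-SVP in the gas phase for the methoxy member.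

Next comes a distance inside the transition state, the new bond between C7 and C5. In rising order of the length of C7-C5 at the transition state: the methoxy member, 2.14 Å; the bromo member, 2.19 Å, and the chloro member, 2.19 Å, and the methylthio member, 2.20 Å, about the same.

For the rest of the answer we need bond orders and charges, and charges are IAO charges and bond orders are Wiberg bond orders in the IAO basis, at B3LYP-D3(BJ)/def2-SVP. How far along are the two new bonds? On average the two forming bonds stand at 45% of their change in bond order at the transition state of the chloro member, and on average the two forming bonds stand at 45% of their change in bond order at the transition state of the bromo member. On average the two forming bonds stand at 47% of their change in bond order at the transition state of the methylthio member, and on average the two forming bonds stand at 45% of their change in bond order at the transition state of the methoxy member. As for the position along the path, the transition state is central in all four members.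

How evenly do the two bonds change? In rising order of the synchronicity at the transition state: the methylthio member, 0.89, and the bromo member, 0.91, and the chloro member, 0.91, about the same; the methoxy member, 0.98. Stay with the methoxy member for a moment. At the transition state of the methoxy member, C2-C9 and C7-C5 are about equally far along.

Then come the charges on the four carbons of the new bonds, taken atom by atom. Begin at C2, the atom that carries the group. In rising order of the charge on C2 at the transition state: the methylthio member, 0.06 e; the bromo member, 0.10 e; the chloro member, 0.15 e; the methoxy member, 0.37 e. Its partner on the alkene is C9. In rising order of the charge on C9 at the transition state: the methoxy member, -0.14 e; the bromo member, -0.10 e, and the chloro member, -0.10 e, and the methylthio member, -0.10 e, about the same. The other new bond joins C7 to C5, and here each member is read on its own. The chloro member has C7 with a charge of 0.07 e at the transition state of the chloro member and C5 with a charge of -0.22 e. In the bromo member we find C7 with a charge of 0.07 e at the transition state of the bromo member and C5 with a charge of -0.22 e. The methylthio member carries C7 with a charge of 0.08 e at the transition state of the methylthio member and C5 with a charge of -0.22 e. The methoxy member shows C7 with a charge of 0.06 e at the transition state of the methoxy member and C5 with a charge of -0.21 e.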